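Take the step as drawn: `[Au+:7]<-1(<-[C:4](c2c(c(cc(c2)-c2csc([nH]2)=O)[OH:3])[NH2:1])#[C:6]1C)<-[C:5]1N(c2c(C(C)C)cccc2C(C)C)C=CN1c1c(cccc1C(C)C)C(C)C>>[Au:7](<-[C:5]1N(c2c(cccc2C(C)C)C(C)C)C=CN1c1c(cccc1C(C)C)C(C)C)[C:4]1c2c(c(cc(-c3csc([nH]3)=O)c2)[OH:3])[NH2+:1][C:6]=1C`. Begin at the far end, at the five-membered ring of sulfur and nitrogen with its carbonyl oxygen. It hangs on a benzene ring that also carries the amine N1, the hydroxyl O3 beside it, and the alkyne C4-C6, with a methyl group on C6. How do you read the metal? An arrow marks a ligand atom that lends electrons to the metal, and arrows from neighbouring carbons stand together for one side-on hold. Here C4 and C6 share that hold on Au7. At the start Au7 bears a bis(diisopropylphenyl) imidazolylidene carbene. The whole is a cation with one charge, taken without a counterion. OrbMol v2 (a neural network potential) supplied energies and structures. And the step itself? What happens here is the attack of an ortho heteroatom on an aryl alkyne bound to gold. As drawn, C6-N1 forms, and Au7-C6 breaks.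

The forecaster saw the drawing, the kind of step, the method and a note on the starting form, and no number. The forecaster pictured the carbene on C5 as a strong donor that left gold a moderate electrophile, its aryl walls too far off to hinder closure on the alkyne face away from the metal. It reasoned that attack by N1 at C6 had to run anti to Au7, with the metal slipping toward C4 and a five-membered ring forming. It judged the amine a fairly good nucleophile, helped by the electron-rich ring and by O3, which could also hydrogen bond to the developing ammonium. It expected the strong bending of the alkyne and the twist of the N1 lone pair out of conjugation to work against the closure. For the product, it weighed a new carbon-nitrogen sigma bond and a strong metal-vinyl bond against lost charge delocalisation onto gold and charge placed on nitrogen. It judged the saddle point somewhat early to central.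

Now test that thinking, starting with the forming bond. At the saddle point C6-N1 is 2.29 Å, in the product form 1.53 Å. The guess of 1.98 Å for C6-N1 at the saddle point came out 0.31 Å too short. And the bond to the metal? In the reactant form Au7-C6 is 2.26 Å, at the transition state 2.71 Å, in the product form 3.06 Å. For Au7-C6 at the transition state the guess came to 2.70 Å, 0.01 Å too short. Au7-C4 passes from 2.28 Å in the reactant form to 2.08 Å at the transition state and to 2.04 Å in the product form. At the saddle point C4-C6 comes to 1.26 Å; it is 1.23 Å in the reactant form and 1.34 Å in the product form. In the reactant form the angle Au7-C4-C6 is 73°, at the saddle point 106°, in the product form 129°. The angle C5-Au7-C4 is 177° both at the saddle point and in the product form. H1···O3 goes from 2.3 Å in the reactant form to 2.7 Å at the transition state and to 2.9 Å in the product form. OrbMol v2 approximates ωB97M-V/def2-TZVPD; a small network trained at this level on like steps corrected its electronic energies. The electronic energies hold no zero-point energy. Counting starts at the starting form, with gas-phase electronic energy. What does the step cost? It takes a climb of 14.6 kcal/mol to the saddle point. One initial conformer underlies the barrier. The forecast of 14.0 kcal/mol for the barrier turned out 0.6 kcal/mol too low. Where does it end? The step ends 4.7 kcal/mol below its start, which leaves a return barrier of 19.3 kcal/mol. For end minus start the guess stood at -8.0 kcal/mol, 3.3 kcal/mol too low. The earlier and later steps of the cycle were not computed.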